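How high is the barrier for this step, and which number should I quote?

Start with the groups on the reacting atoms. In `Cl[C:6]#[N+:9][N-:2]c1ccccc1` a chlorine sits on C6 and a phenyl group sits on N2. In `CO[C:1](C)=[CH2:3]` a methoxy group and a methyl group sit on C1, and C3 is a bare methylene end. The whole step as drawn is `Cl[C:6]#[N+:9][N-:2]c1ccccc1.CO[C:1](C)=[CH2:3]>>CO[C@@:1]1(C)[N:2](c2ccccc2)[N:9]=[C:6](Cl)[CH2:3]1`.

As drawn, from left to right, this step is a 1,3-dipolar cycloaddition of a nitrile imine to an alkene.

Two bonds form, C6-C3 and N2-C1, while C3-C1 drops to a single bond and C6-N9 drops from a triple to a double bond. The product holds a ring of five atoms.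

The forecaster reasoned that the methoxy group on C1 would push electron density onto C3 and make it the nucleophilic end. It reasoned that the chlorine would drain C6 and make it the electrophilic end. The forecaster judged this pairing good for the barrier. For the balance of the whole step, the forecaster reasoned that trading two pi bonds for two sigma bonds should carry the reaction strongly downhill. It thought that the lost conjugation of the methoxy group would trim this gain only slightly.

Now for the values, all of which belong to one saddle point and differ only in their bookkeeping. Energies are given in electronic energy at ωB97M-V/def2-TZVP//B3LYP-D3(BJ)/def2-SVP in the gas phase and a barrier is counted from the separated molecules, unless something else is named. On that footing the calculation has a 3.5 kcal/mol barrier at ωB97M-V/def2-TZVP//B3LYP-D3(BJ)/def2-SVP in the gas phase, in electronic energy, above the separated molecules. The blind forecast of 10.0 kcal/mol for the barrier in electronic energy above the separated molecules at ωB97M-V/def2-TZVP//B3LYP-D3(BJ)/def2-SVP in the gas phase proved 6.5 kcal/mol too high.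

Then we go through the kinds of energy. Zero-point energy is the vibrational energy that a molecule keeps even at absolute zero. Including it, we reach a 4.0 kcal/mol barrier at ωB97M-V/def2-TZVP//B3LYP-D3(BJ)/def2-SVP in the gas phase, in electronic energy with zero-point energy, above the separated molecules. Enthalpy comes next, with a 3.9 kcal/mol barrier at ωB97M-V/def2-TZVP//B3LYP-D3(BJ)/def2-SVP in the gas phase, in enthalpy, above the separated molecules. Free energy follows, and there the computed value is a 16.2 kcal/mol barrier at ωB97M-V/def2-TZVP//B3LYP-D3(BJ)/def2-SVP in the gas phase, in free energy (harmonic, 1 atm), above the separated molecules. Treating the low modes after Grimme gives a 17.3 kcal/mol barrier at ωB97M-V/def2-TZVP//B3LYP-D3(BJ)/def2-SVP in the gas phase, in free energy (low modes after Grimme, 1 atm), above the separated molecules. Moving the standard state, the harmonic treatment yields a 14.3 kcal/mol barrier at ωB97M-V/def2-TZVP//B3LYP-D3(BJ)/def2-SVP in the gas phase, in free energy (harmonic, 1 M), above the separated molecules. The Grimme treatment at that same standard state yields a 15.4 kcal/mol barrier at ωB97M-V/def2-TZVP//B3LYP-D3(BJ)/def2-SVP in the gas phase, in free energy (low modes after Grimme, 1 M), above the separated molecules.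

Now ask where the count begins. The two partners can meet in a complex, and that minimum is a starting point of its own. From there the calculation shows a 9.5 kcal/mol barrier at ωB97M-V/def2-TZVP//B3LYP-D3(BJ)/def2-SVP in the gas phase, in electronic energy, above the complex of the two partners. The free energy with Grimme's low modes, counted from that complex, stands at a 10.1 kcal/mol barrier at ωB97M-V/def2-TZVP//B3LYP-D3(BJ)/def2-SVP in the gas phase, in free energy (low modes after Grimme, 1 atm), above the complex of the two partners.

Last, consider where the step leads. The path ends with a reaction energy of -69.6 kcal/mol at ωB97M-V/def2-TZVP//B3LYP-D3(BJ)/def2-SVP in the gas phase, in electronic energy, between the minima at the two ends of the path. The geometry method alone has a reaction energy of -62.0 kcal/mol at B3LYP-D3(BJ)/def2-SVP in the gas phase, in electronic energy, between the minima at the two ends of the path. The free molecules show a reaction energy of -75.6 kcal/mol at ωB97M-V/def2-TZVP//B3LYP-D3(BJ)/def2-SVP in the gas phase, in electronic energy, between the separate, relaxed molecules of the two sides. The blind forecast of -50.0 kcal/mol for the reaction energy in electronic energy between the separate, relaxed molecules of the two sides at ωB97M-V/def2-TZVP//B3LYP-D3(BJ)/def2-SVP in the gas phase proved 25.6 kcal/mol too high.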